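The forecaster saw the drawn structures, the bonds that change, the level and the medium, and it saw no number from the calculation. The reaction as drawn: `CCCCc1c(O)[c:7]2C(O[C@@H](C[c:2]2[cH:8][c:6]1[O:9][C:10](C)([CH:5]=[CH2:4])C)CC/C=C/C)=O>>OC1[C:7]2C(=O)O[C@H](CC/C=C/C)C[C:2]=2[C@H:8]([CH2:4][CH:5]=[C:10](C)C)[C:6](C=1CCCC)=[O:9]`

What happens here is a Claisen shift of an allyl aryl ether.

Read the drawing as you would at the desk. In the reactant, O9 links the ring carbon C6 to C10, and C10 carries two methyl groups and a vinyl group made of C5 and C4. C8 is the ring carbon next to C6, and it bears a hydrogen. Across the step, C4-C8 forms and C10-O9 breaks. O9-C6 becomes double, C5-C10 becomes a double bond, and C4-C5 becomes a single bond. The six-membered ring is a benzene ring in the reactant and is a benzene ring no longer in the product, where C6 is a ketone carbon and C8 carries the new side chain.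

The forecaster reasoned that the loss of the benzene ring would put a cost into this step. It thought the tertiary C10 with its two methyl groups would hold O9 weakly. The allyl fragment should take on partial cationic character, with the methyl groups and the new alkene stabilising the positive charge. The forecaster expected the ring to supply the negative side, and it expected the ester group on C7 to accept that charge. The forecaster concluded that these effects would bring the barrier down from that of a simple allyl aryl ether. C10-O9 should stretch past the value for primary allyl ethers since the tertiary centre would hold the oxygen weakly. C4-C8 should also be long at the transition state since attack on the ring carbon would cost the ring its benzene character. The forecaster thought an unhindered methylene end could come in moderately close.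

Both energies and geometries rest on a neural network potential, OrbMol v2. Numbers mean gas-phase electronic energy, counted from the minimum at the start of the path.

For this step the calculation returns a barrier of 32.6 kcal/mol. The blind guess of 29.0 kcal/mol for the barrier lay 3.6 kcal/mol too low. The step also carries a reaction energy of 6.2 kcal/mol, from the first minimum to the last. The barrier rests on a single initial conformer.

Bond orders are Wiberg values, from GFN2-xTB. The ring bonds show a C6-C8 bond order of 1.16 in the transition structure, a C8-C2 bond order of 1.31 and a C2-C7 bond order of 1.43. The chain of C4, C5 and C10 shows a C4-C5 bond order of 1.51 and a C5-C10 bond order of 1.39. The oxygen on the ring has an O9-C6 bond order of 1.45. The bond that forms and the bond that breaks show a C4-C8 bond order of 0.30 and a C10-O9 bond order of 0.26.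

Now the distances, with the ether bond to begin: the optimised structures have a C10-O9 separation of 1.46 Å at the path's reactant end and C10-O9 measuring 2.15 Å in the transition structure. The forecast of 2.40 Å for C10-O9 ended up 0.25 Å too long. For the new carbon-carbon bond, the computed structures have C4-C8 of length 1.57 Å at the end of the path and C4-C8 measuring 2.21 Å in the transition state. The guess of 2.50 Å for C4-C8 lay 0.29 Å too long. The potential approximates ωB97M-V with def2-TZVPD. The energy of the saddle point was lowered by three tenths of a kcal/mol, to match DFT on similar steps.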